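At the reactant end of the path stands an open chain, the left-hand side of `C/[N:2]=[CH:5]/[C:9](C(=O)C(F)(F)F)=[N+:3]=[N-:8]>>C[n:2]1[cH:5][c:9](C(=O)C(F)(F)F)[n:3][n:8]1`. The step drawn here, read from left to right, is a ring closure of an alpha-diazoimine to a 1,2,3-triazole. The left-hand structure carries a methyl group on N2, and N2 is joined by a double bond to C5, which bears one hydrogen. A single bond links C5 to C9. C9 holds two further groups: a carbonyl group that ends in a trifluoromethyl group, and the diazo unit, drawn with a double bond from C9 to N3 and a double bond from N3 to N8. N3 carries a formal positive charge and N8 a formal negative charge. N2 and N8 share no bond in this structure. The right-hand structure holds the same five atoms, N2, C5, C9, N3 and N8, in a five-membered ring, with the methyl group still on N2 and the trifluoroacetyl group still on C9. Reading the two sides against each other, one bond forms, N2-N8, and none breaks. C5-C9 gains double-bond character, and N2-C5 and C9-N3 drop to single bonds; N3-N8 also changes its order. What remains open is how the path runs from this chain to the ring.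

Two conventions apply from here on. By bond order is meant the Wiberg bond order in the IAO basis. The level is B3LYP-D3(BJ)/def2-SVP in the gas phase and the energies are given in electronic energy, unless something else is named; a barrier is counted from the minimum at the reactant end of the path. How far apart do N2 and N8 stand on the climb? At 25% of the stretch of the path in which the bonds change the electronic energy at B3LYP-D3(BJ)/def2-SVP in the gas phase is 5.6 kcal/mol above the minimum at the reactant end of the path, with N2-N8 at 2.38 Å (bond order 0.23). Where does the transition state lie on that stretch? The transition state comes at 33% of the stretch of the path in which the bonds change. How far have the bond changes come at that point? Judged by how far the bond changes have come, the transition state is early. How high is the saddle point? The calculation finds a barrier in electronic energy above the minimum at the reactant end of the path at B3LYP-D3(BJ)/def2-SVP in the gas phase that comes to 5.7 kcal/mol. Beside it stands a barrier in electronic energy above the minimum at the reactant end of the path at ωB97M-V/def2-TZVP//B3LYP-D3(BJ)/def2-SVP in the gas phase that comes to 8.1 kcal/mol. How many stages does the path pass through? The path has a single stage. Where along the stretch does N2-N8 reach its midpoint? N2-N8 is half changed at 65% of the stretch of the path in which the bonds change. What do N2 and N8 show near the close of the stretch? At 99% of the stretch of the path in which the bonds change the electronic energy at B3LYP-D3(BJ)/def2-SVP in the gas phase is 13.2 kcal/mol below the minimum at the reactant end of the path, with N2-N8 at 1.43 Å (bond order 1.14). The point at 99% of that stretch is not the path's end: its energy stands 4.3 kcal/mol above the minimum at the product end of the path. The step as a whole has a reaction energy of -17.5 kcal/mol in electronic energy between the minima at the two ends of the path at B3LYP-D3(BJ)/def2-SVP in the gas phase.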